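Take the left side of this reaction, `COc1ccc([Se@@:9]([CH2:4][CH3:8])=[O:3])cc1>>[CH2:8]=[CH2:4].COc1ccc([Se:9][OH:3])cc1`, and look at what sits on Se9. You find three groups there: O3, drawn with a double bond to selenium; an ethyl group, bound through its methylene carbon C4; and an aryl ring with a methoxy group at the position opposite selenium. Se9 is drawn as a stereocentre. Next to C4 stands C8, the methyl end of the ethyl group, and one of its three hydrogens will be called H8.

The step drawn here, read from left to right, is a selenoxide syn elimination.

What can you read off by setting the two sides against each other? Start at the oxygen. O3 bears no hydrogen on the left and bears the former H8 on the right: H8-O3 forms. Where does that hydrogen come from? It comes from C8: the H8-C8 bond breaks, and C8 keeps its two other hydrogens. Now look at C4. It is bound to Se9 on the left and has no selenium on it on the right: C4-Se9 breaks. And what about the link between the two carbons? It is drawn single on the left and double on the right: C8-C4 rises to a double bond. Se9-O3 goes the other way: it drops from a double to a single bond. The aryl ring and its methoxy group are drawn the same on both sides.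

What is new on the right, then? You have the ethene `C=C`, and you have `COc1ccc([Se]O)cc1`, with a hydroxyl group on selenium and no stereocentre drawn there.

Barriers from the reactant at its lowest located minimum, in electronic energy, in the gas phase, on geometries optimised at B3LYP-D3(BJ)/def2-SVP. At B3LYP-D3(BJ)/def2-SVP this step's barrier is 19.4 kcal/mol, at B3LYP-D3(BJ)/def2-TZVP 22.2 kcal/mol: a move by +2.8 kcal/mol. That move has a median of +2.6 kcal/mol in its class (62 steps computed alike) and runs from +1.8 kcal/mol to +3.2 kcal/mol in eight of ten: this step lies inside that span. A next step of this class computed alike: its barrier at B3LYP-D3(BJ)/def2-SVP plus the class's median, give or take 0.8 kcal/mol, is what to expect at B3LYP-D3(BJ)/def2-TZVP: it held in eight of ten or more of these steps. For this step the sum is 22.0 kcal/mol and the barrier at B3LYP-D3(BJ)/def2-TZVP 22.2 kcal/mol: 0.2 kcal/mol apart, within the allowance; with nothing added the two barriers lie 2.8 kcal/mol apart; this step is one of the 62 steps counted.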